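A: The forecaster could see the structures and the bonds that change, and it could see no number of the calculation. The step as drawn: `c1cc(C[C@H]2C(=O)NC(=O)S2)[cH:9][cH:7][c:6]1OC[C@]1(C)CCc2c(c(c(C)c(C)c2O1)OC(=O)c1cnccc1)C.[CH3:2]>>[C@@H]1(CC2C=C[C:6](OC[C@]3(Oc4c(C)c(c(OC(=O)c5cccnc5)c(c4CC3)C)C)C)[C@@H:7]([CH3:2])[CH:9]=2)SC(=O)NC1=O`

B: What is the step?

A: As drawn, the step is an addition of a small carbon radical to a carbon of a six-membered aromatic ring.

B: Read the ring for me.

A: The ether oxygen stands on C6, C7 is its ring neighbour, and C9 is the ring neighbour of C7 on the other side. C7-C2 forms, and in the product C7 carries the methyl carbon C2 and one hydrogen. C6-C7 and C7-C9 each drop to a single bond.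

B: What did the forecaster make of the height?

A: It reasoned from methyl addition to plain benzene and expected a slightly smaller barrier here. The forecaster judged the methyl radical nearly neutral in polarity, so that the oxygen group should do little through polar effects. It pictured attack at C7 with spin on C6 beside the oxygen lone pairs, and it thought this should stabilise the developing radical. It expected attractive dispersion from this large substrate to trim the barrier a little, because the barrier is measured from separated species.

B: And the forming bond?

A: The forecaster expected a long forming bond at an early transition state. It reasoned that this bond should be somewhat shorter than in additions to simple alkenes, because the aromatic ring must be disturbed first.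

B: Now the calculation. What stands behind its numbers?

A: The scale is gas-phase electronic energy, from the separate molecules. The neural network potential OrbMol v2 produced the geometries and energies.

B: How high is the climb?

A: The computation returns a barrier of 7.2 kcal/mol. The blind forecast of 7.5 kcal/mol for the barrier was 0.3 kcal/mol too high. A single initial conformer lies behind the barrier.

B: And the energy of the whole step?

A: The two sides differ by a -19.1 kcal/mol reaction energy, between the isolated, relaxed molecules of the two sides.

B: What do the ring bonds around the attacked carbon look like?

A: The aromatic ring has C6-C7 at 1.39 Å in the path's first minimum and a C7-C9 distance of 1.38 Å in the path's first minimum. Next come a C6-C7 distance of 1.42 Å at the saddle point and a C7-C9 distance of 1.41 Å in the transition state. Then come a C6-C7 distance of 1.50 Å at the end of the path and a C7-C9 distance of 1.50 Å at the path's product end.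

B: And the new bond?

A: The product has C7-C2 measuring 1.54 Å at the product end. The optimised saddle point has a C7-C2 distance of 2.19 Å at the saddle point. The forecast of 2.30 Å for C7-C2 came out 0.11 Å too long. The potential imitates ωB97M-V in def2-TZVPD. The energy of the separated reactants was raised by four tenths of a kcal/mol, to match DFT on similar steps.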